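`CCC[C@H:4]1[CH2:6][C:3](=O)[O:1]1>>CCC[CH:4]=[CH2:6].O=[C:3]=[O:1]`

`O=[C:3]1[CH2:6][C@@H:4](c2ccccc2F)[O:1]1>>O=[C:3]=[O:1].Fc1ccccc1[CH:4]=[CH2:6]`

The two reactions shown share their class: either one, taken from left to right as drawn, is a loss of carbon dioxide from a beta-lactone ([2+2] cycloreversion to an alkene).

The single change between the two structures is the group on C4: a propyl group in the propyl member, a 2-fluorophenyl group in the 2-fluorophenyl member. The left-hand side of each reaction holds one molecule, built on a four-membered ring of three carbons and one oxygen. The right-hand side holds two molecules, an alkene and carbon dioxide. The ring atoms run O1, C3, C6, C4, and C3 also carries the carbonyl oxygen. In both members, C6-C3 and C4-O1 are bonds of the left-hand side that are gone on the right-hand side. C6-C4 rises to a double bond, the double bond of the alkene, with C6 as its methylene end. O1-C3 rises to a double bond, one of the two in carbon dioxide. The changed group stands directly on C4, an atom whose bonds change, on both sides of each reaction. Its fluorine stands on the phenyl carbon adjacent to the one bonded to C4.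

Two reaction energies within 1.0 kcal/mol of each other are too close to call; otherwise the more negative one is named as the lower; the reaction energies compared are electronic ones, from the single level B3LYP-D3(BJ)/def2-SVP; right-hand side less left-hand side, taken between the separate, relaxed molecules of the two sides: that is either member's reaction energy; the four numbers rest on the structures optimised in the gas phase.

The reaction energies in the gas phase are -6.9 kcal/mol (the propyl member) and -10.8 kcal/mol (the 2-fluorophenyl member): the 2-fluorophenyl member is lower in reaction energy by 3.9 kcal/mol.

For the reaction energy in a conductor-like polarizable continuum model of acetonitrile the calculation returns -3.3 kcal/mol for the propyl member and -8.7 kcal/mol for the 2-fluorophenyl member: a difference of 5.4 kcal/mol, and the 2-fluorophenyl member lies lower.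

The difference, the 2-fluorophenyl member's reaction energy less the propyl member's, is what a formal exchange would cost or give: the 2-fluorophenyl member's reaction forwards together with the propyl member's backwards.

The propyl member's reaction energy shifts by +3.6 kcal/mol between the gas phase and the conductor-like model of acetonitrile; the 2-fluorophenyl member's shifts by +2.1 kcal/mol; that takes the difference from -3.9 kcal/mol to -5.4 kcal/mol: a change of 1.5 kcal/mol.

In this class, where 196 pairs of 106 reactions are counted, signs aside, the median is 2.7 kcal/mol for a reaction energy's shift and 0.6 kcal/mol for a difference's change, and 1.0 kcal/mol bounds the change in eight pairs out of ten; a lower member can be named in the gas phase in 140 pairs: in the conductor-like model of acetonitrile the same member is lower in 120, the other in none, and the call is too close in 20; this pair is part of that count.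

On a further pair from this class, the difference in the gas phase is kept as the estimate in the conductor-like model of acetonitrile, with 1.0 kcal/mol either way covering eight cases out of ten; the lower member stays the lower in 120 of 140 pairs that can be ranked; for a single reaction energy the median shift is 2.7 kcal/mol, two times the difference's 0.6 kcal/mol or more; what is measured is the change of medium, not the error of the continuum model.

Carried over unchanged, this pair's difference would be off by 1.5 kcal/mol, outside the 1.0 kcal/mol allowed; and the 2-fluorophenyl member keeps the lower reaction energy from the gas phase to the conductor-like model of acetonitrile.

How often such an estimate holds was counted on some computed cases of the class; for further cases it may hold less often.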